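Let us put the molecule on the board and start from the bonds: `C[C:11]1=[CH:5][CH2:7][C:3](c2cc(F)cc(F)c2)=[CH:9][CH2:4]1>>C[c:11]1[cH:5][cH:7][c:3](-c2cc(F)cc(F)c2)[cH:9][cH:4]1.[H][H]`. H7-C7 breaks, C4-H4 breaks, and H7-H4 forms. Both departing hydrogens sit on C7 and C4, the two saturated carbons of the six-membered ring. The methyl group stands on C11, and the difluorophenyl ring stands on C3. As the ring becomes an arene, C7-C5, C7-C3, C11-C4 and C4-C9 gain double-bond character.

As drawn, from left to right, this step is a loss of dihydrogen from a cyclohexa-1,4-diene to an arene.

How high is the saddle point between these two ends? And when we say "the barrier", which number do we mean, and counted from where?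

We begin with a convention on the board: barriers are counted from the reactant at its lowest located minimum; unless something else is named they are given in electronic energy, in the gas phase, at ωB97M-V/def2-TZVP//B3LYP-D3(BJ)/def2-SVP. For the bare electronic energy, the calculation gives a barrier of 50.1 kcal/mol in electronic energy above the reactant at its lowest located minimum at ωB97M-V/def2-TZVP//B3LYP-D3(BJ)/def2-SVP in the gas phase.

Now we walk through the kinds of energy, one at a time. Zero-point energy comes next, and here we write a barrier of 45.5 kcal/mol in electronic energy with zero-point energy above the reactant at its lowest located minimum at ωB97M-V/def2-TZVP//B3LYP-D3(BJ)/def2-SVP in the gas phase. For the enthalpy, the entry on our board is a barrier of 45.0 kcal/mol in enthalpy above the reactant at its lowest located minimum at ωB97M-V/def2-TZVP//B3LYP-D3(BJ)/def2-SVP in the gas phase. We can also state that move on its own: going from electronic energy to enthalpy at B3LYP-D3(BJ)/def2-SVP in the gas phase lowers the barrier, counted from the reactant at its lowest located minimum, by 5.1 kcal/mol.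

The free energy of activation is the gap in free energy between the transition state and the reactant it starts from, the quantity that enters a rate expression.

With every vibration treated as harmonic, we have a barrier of 46.0 kcal/mol in free energy (harmonic, 1 atm) above the reactant at its lowest located minimum at ωB97M-V/def2-TZVP//B3LYP-D3(BJ)/def2-SVP in the gas phase. Then we change the treatment of the low modes, and the entry becomes a barrier of 45.9 kcal/mol in free energy (low modes after Grimme, 1 atm) above the reactant at its lowest located minimum at ωB97M-V/def2-TZVP//B3LYP-D3(BJ)/def2-SVP in the gas phase. Stated as a shift, going from electronic energy to free energy (low modes after Grimme, 1 atm) at B3LYP-D3(BJ)/def2-SVP in the gas phase lowers the barrier, counted from the reactant at its lowest located minimum, by 4.2 kcal/mol. Last comes the standard state, where we write a barrier of 45.9 kcal/mol in free energy (low modes after Grimme, 1 M) above the reactant at its lowest located minimum at ωB97M-V/def2-TZVP//B3LYP-D3(BJ)/def2-SVP in the gas phase.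

Now the other question: where does the count begin? There is one molecule on the left of the arrow, so there is no pair of partners to separate. The path itself offers a starting point of its own, and from there we write a barrier of 50.1 kcal/mol in electronic energy above the minimum at the reactant end of the path at ωB97M-V/def2-TZVP//B3LYP-D3(BJ)/def2-SVP in the gas phase.

And where does the step lead?

The path ends with a reaction energy of -1.5 kcal/mol in electronic energy between the minima at the two ends of the path at B3LYP-D3(BJ)/def2-SVP in the gas phase.

It also has a reaction energy of 0.8 kcal/mol in electronic energy between the minima at the two ends of the path at ωB97M-V/def2-TZVP//B3LYP-D3(BJ)/def2-SVP in the gas phase.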